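`CC[C:3]#[N+:4][CH2-:2].C=[C:8]=[CH2:6]`

The one position that varies in this series is the group on C3, and five groups are tried there: ethyl, phenyl, 4-nitrophenyl, methyl and 4-fluorophenyl. My reference drawing is the ethyl member: `CC[C:3]#[N+:4][CH2-:2].C=[C:8]=[CH2:6]>>C=[C:8]1[C:3](CC)=[N:4][CH2:2][CH2:6]1`.

Reading it piece by piece. In the first molecule, `[CH2-:2][N+:4]#[C:3]CC`, C3 is triply bonded to N4, N4 carries the positive formal charge, and C2, a methylene end on N4, carries the negative one. The second molecule, `C=[C:8]=[CH2:6]`, is three carbons joined by two double bonds, with C8 in the middle and C6 at one end. Two new bonds form: C3-C8 and C2-C6. The C3-N4 triple bond becomes a double bond, the C8-C6 bond drops to a single bond, and the other double bond stays on C8 as a methylene group outside the ring. The product, `C=C1CCN=C1CC`, is a five-membered ring with one nitrogen in it. All five members make these same two bonds.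

What differs sits directly on C3, a reacting atom. Ethyl and methyl (`[CH2-:2][N+:4]#[C:3]C`) put a saturated carbon there. Phenyl (`[CH2-:2][N+:4]#[C:3]c1ccccc1`), 4-nitrophenyl (`[CH2-:2][N+:4]#[C:3]c1ccc([N+](=O)[O-])cc1`) and 4-fluorophenyl (`[CH2-:2][N+:4]#[C:3]c1ccc(F)cc1`) put a benzene ring carbon there. In 4-nitrophenyl and 4-fluorophenyl, the nitro group or the fluorine stands on the ring carbon opposite the one bonded to C3. That gives two sets as drawn, one of two members and one of three.

Open questions for these notes: how high is the barrier for each group, and which other quantity moves from member to member along with it?

For the energies, unless something else is named, barriers are counted from the separated molecules and given in electronic energy, in the gas phase, at ωB97M-V/def2-TZVP//B3LYP-D3(BJ)/def2-SVP. Start with the barriers, taken as pairs of neighbours. The barrier in electronic energy above the separated molecules at ωB97M-V/def2-TZVP//B3LYP-D3(BJ)/def2-SVP in the gas phase for the ethyl member, 7.8 kcal/mol, and that for the phenyl member, 8.6 kcal/mol, are about the same. In the next pair, the barrier in electronic energy above the separated molecules at ωB97M-V/def2-TZVP//B3LYP-D3(BJ)/def2-SVP in the gas phase for the 4-nitrophenyl member, 7.9 kcal/mol, and that for the methyl member, 8.1 kcal/mol, are about the same. The remaining group comes in with a barrier of 9.1 kcal/mol in electronic energy above the separated molecules at ωB97M-V/def2-TZVP//B3LYP-D3(BJ)/def2-SVP in the gas phase for the 4-fluorophenyl member. Over all five, the calculation finds a range of 1.3 kcal/mol between the lowest and the highest value of the barrier in electronic energy above the separated molecules at ωB97M-V/def2-TZVP//B3LYP-D3(BJ)/def2-SVP in the gas phase in the series.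

Each product is the same ring with its own group on C3. First quantity to look at: the reaction energy. In rising order of the reaction energy in electronic energy between the separate, relaxed molecules of the two sides at ωB97M-V/def2-TZVP//B3LYP-D3(BJ)/def2-SVP in the gas phase: the methyl member, -90.6 kcal/mol, and the ethyl member, -90.4 kcal/mol, and the 4-nitrophenyl member, -89.6 kcal/mol, about the same; the phenyl member, -88.3 kcal/mol, and the 4-fluorophenyl member, -88.1 kcal/mol, about the same.

Next quantity: a length. How wide is the gap at one of the two new bonds? The optimised structures have a C3-C8 distance of 2.38 Å at the transition state of the ethyl member, a C3-C8 distance of 2.38 Å at the transition state of the methyl member and a C3-C8 distance of 2.38 Å at the transition state of the phenyl member. The two groups with something on the benzene ring have a C3-C8 distance of 2.36 Å at the transition state of the 4-nitrophenyl member and a C3-C8 distance of 2.39 Å at the transition state of the 4-fluorophenyl member.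

Then how far the bonds have come. Bond orders are Wiberg bond orders in the IAO basis, at B3LYP-D3(BJ)/def2-SVP. The transition state is early in all five members. For the set with a saturated carbon on C3, the two forming bonds have made 20% of their change in bond order on average at the transition state of the ethyl member, and the two forming bonds have made 20% of their change in bond order on average at the transition state of the methyl member. For the set with a benzene ring there, the two forming bonds have made 21% of their change in bond order on average at the transition state of the phenyl member, the two forming bonds have made 21% of their change in bond order on average at the transition state of the 4-fluorophenyl member, and the two forming bonds have made 21% of their change in bond order on average at the transition state of the 4-nitrophenyl member.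

How evenly do the two bonds change? The evenness measure comes out as a synchronicity of 0.98 at the transition state of the ethyl member, a synchronicity of 0.98 at the transition state of the methyl member and a synchronicity of 0.98 at the transition state of the 4-nitrophenyl member. The other two groups have a synchronicity of 1.00 at the transition state of the phenyl member and a synchronicity of 1.00 at the transition state of the 4-fluorophenyl member. To see the two bonds separately, take one member, where C3-C8 has made 21% of its change in bond order at the transition state of the 4-nitrophenyl member, and C2-C6 has made 22% of its change in bond order. C2-C6 and C3-C8 are about equally far along at the transition state of the 4-nitrophenyl member.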